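`CC[C:4]([C:9](=[OH+])[CH:3]=[CH2:6])=[CH2:2]`

You are looking for the bonds to be made and broken, C6-C2, C6-C3 and C4-C2, so read them off the reaction as drawn: `CC[C:4]([C:9](=[OH+])[CH:3]=[CH2:6])=[CH2:2]>>CC[C:4]1=[C:9](O)[CH+:3][CH2:6][CH2:2]1`. The step drawn here, read from left to right, is a Nazarov cyclisation. What is the reactant? It is an open-chain cation with a backbone of five carbons: C6, C3, C9, C4 and C2, read along the chain. C9 stands in the middle and carries the oxygen through a double bond; that oxygen bears one hydrogen and, as drawn, the formal positive charge. An alkene arm stands on either side of C9. On one side, C3 bears a hydrogen and is double-bonded to the terminal methylene carbon C6. On the other side, C4 bears the ethyl group and is double-bonded to the terminal methylene carbon C2. What about the two ends of the chain? C6 and C2 share no bond in the reactant, and they are the atoms you have to join. C6-C2 forms, the one new sigma bond of the step. What becomes of the two double bonds at those ends? No bond breaks outright: C6-C3 drops to a single bond, and C4-C2 drops to a single bond. And what do you have in the product? A five-membered ring of C2, C4, C9, C3 and C6, still a cation. Its ring double bond stands between C4, with the ethyl group, and C9, which now bears a hydroxyl group; the formal positive charge stands on C3, which keeps its one hydrogen; C6 and C2 are ring methylene carbons. Counted from the reactant at its lowest located minimum; in this class one molecule passes through the saddle point; all at B3LYP-D3(BJ)/def2-SVP in the gas phase, the geometries and harmonic frequencies too. Vibrations keep half a quantum each even at absolute zero: the zero-point energy; its change on the way to the saddle point goes into the barrier. In electronic energy 16.1 kcal/mol, with zero-point energy 15.2 kcal/mol: this reaction's correction comes to -0.9 kcal/mol. 133 reactions counted for the class: a median correction of -0.8 kcal/mol, four in five between -1.0 kcal/mol and -0.5 kcal/mol. Among these reactions a correction of -0.8 kcal/mol brought the electronic barrier to the one with zero-point energy, within a margin of 0.3 kcal/mol, in at least four cases in five. Here: 15.3 kcal/mol with the median correction, 15.2 kcal/mol by the calculation: 0.1 kcal/mol apart, inside the margin.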